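Take the bonds that have to be made and broken, and read them from the drawing: `C#CC[C:5](=[O:1])[C:6](C)=O>>C#CC/[C-:5]=[O+:1]/[C:6](C)=O`. The class of this step gathers steps that start from one molecule, drawn from two public data sets and recomputed alike, in each of which, as here, a carbon-oxygen bond forms and a carbon-carbon bond breaks. For the class it counts which bonds change and which of them share an atom, nothing else in the molecule; no member has more than 9 non-hydrogen atoms. What do you start from? The reactant is one open-chain molecule with two carbonyl groups on neighbouring carbons, C5 and C6. C5 carries O1 as its carbonyl oxygen and, on its other side, a methylene group that leads on to a terminal alkyne. C6 carries a methyl group and its own carbonyl oxygen. Which bond has to go? C5-C6 breaks, and that bond is the direct link between the two carbonyl carbons. Which bond has to come? C6-O1 forms, a new single bond from the carbonyl oxygen of C5 across to the neighbouring carbon. At the saddle point the reacting atoms C5, C6 and O1 form a ring of three atoms. What is new in the product? O1 now links C5 to the acetyl group and bears a formal positive charge, while C5, with the methylene group and O1 as its two neighbours, bears a formal negative charge. Geometries from B3LYP-D3(BJ)/def2-SVP; on them electronic energies in the gas phase, barriers from the minimum at the reactant end of the path. The barrier of this step: 63.7 kcal/mol at M06-2X/def2-TZVP; 62.9 kcal/mol at ωB97M-V/def2-TZVP; the move, -0.8 kcal/mol. Of its class 46 steps are computed alike: for them that move has a median of -0.8 kcal/mol, and eight of ten lie between -3.0 kcal/mol and +0.3 kcal/mol: this step lies inside that span. A median move of -0.8 kcal/mol is less than the scatter around it: the allowance counts for more than the median; take the barrier at M06-2X/def2-TZVP of a next step computed alike and add the median of its class; the barrier at ωB97M-V/def2-TZVP should lie within 2.2 kcal/mol of that: the sum lay that near in eight of ten or more of the steps counted. This step's own barriers, 63.7 kcal/mol at M06-2X/def2-TZVP and 62.9 kcal/mol at ωB97M-V/def2-TZVP, differ by 0.8 kcal/mol; adding the median gives 62.9 kcal/mol and leaves 0.0 kcal/mol: within the allowance. This step is one of the 46 steps counted.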